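The forecaster thought at once of a cycloaddition in a single event, with both new bonds expected to form as the four-carbon unit meets the alkene. Let us put the structures on the board before we go through that reasoning. Partner A is `[CH2:3]=[CH:2]/[CH:5]=[CH:1]/COC`, which bears C1, C2, C3 and C5, and partner B is `[CH2:7]=[CH:6]C=O`, which bears C6 and C7. In partner A the chain of reacting carbons runs from C1 through C5 and C2 to C3, and C1 carries the methoxymethyl group. In partner B the aldehyde group sits on C6, and C7 is the methylene end. The product is `COC[C@H:1]1[CH:5]=[CH:2][CH2:3][C@H:6](C=O)[CH2:7]1`, a six-membered carbocycle. To get there, C3-C6 forms and C1-C7 forms. C3-C2 drops to a single bond, C5-C1 drops to a single bond, and C6-C7 drops to a single bond. C2-C5 rises to a double bond. We look at the exo approach, with the aldehyde's carbonyl group s-cis to the C6-C7 double bond, and the reacting atoms form a ring of six atoms at the saddle point.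

Now the reasoning from the structures alone. The forecaster reasoned that the methoxymethyl group on C1 would donate only weakly, and that the aldehyde would pull density mainly from C7. The forecaster judged that joining C1 to C7 and C3 to C6 would be the less well-matched orbital pairing for such a diene, so it expected the barrier to lie somewhat above the best arrangement. It reasoned that bringing two molecules into one would cost entropy, and that this cost should make up a large share of the free energy barrier. For the geometry the forecaster expected the two new bonds to be unequal. The bond to C7 should be the further developed one, in the forecaster's view. The bond to C6 was expected to trail, since the forecaster thought that C6 would carry the smaller share of the accepting orbital and would be harder to reach. The forecaster pictured both distances as still beyond those of finished single bonds, and it assumed that partner A would keep its bond alternation for the larger part. From that the forecaster concluded that the saddle point would come early.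

We turn to the calculation, geometry to begin with. The optimised saddle point has a single imaginary frequency of 424i cm-1, and it has C3-C6 measuring 2.50 Å at the transition state. On this contact, the forecast of 2.40 Å for C3-C6 was 0.10 Å too short, which counts as a hit. The other new bond comes next: we find C1-C7 measuring 2.08 Å. The forecast of 2.15 Å for C1-C7 was 0.07 Å too long, which counts as a hit. For scale, the finished ring has C3-C6 measuring 1.56 Å at the product end of the path and C1-C7 measuring 1.55 Å.

How far have the bonds come in electronic terms? A word on definitions: the bond orders are of Wiberg's kind, in the IAO basis and the charges are IAO charges, at B3LYP-D3(BJ)/def2-SVP. By that count C3-C6 has made 26% of its change in bond order at the transition state, and C1-C7 has made 45% of its change in bond order. Within the carbon frame we read a bond order of 1.58 for C3-C2, a bond order of 1.42 for C5-C1 and a bond order of 1.36 for C2-C5. Putting the two new bonds on one scale, on average the two forming bonds stand at 35% of their change in bond order. As to where the saddle point lies on the path, the blind forecast that the transition state would be early holds: the transition state is early.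

What remains is the height of the climb. Our convention for energies: unless something else is named, an energy here is a free energy (harmonic, 1 atm) at ωB97M-V/def2-TZVP on geometries from B3LYP-D3(BJ)/def2-SVP in the gas phase, and a barrier is counted from the separated molecules. We can split the electronic part into what each partner pays and what they get back. It takes 19.1 kcal/mol of electronic energy to distort partner A into its transition-state shape at B3LYP-D3(BJ)/def2-SVP in the gas phase. It also takes 9.9 kcal/mol of electronic energy to distort partner B into its transition-state shape at B3LYP-D3(BJ)/def2-SVP in the gas phase. Against this stands an electronic interaction energy of -19.6 kcal/mol between the two distorted partners at the transition state at B3LYP-D3(BJ)/def2-SVP in the gas phase. The electronic climb comes out as a barrier of 9.5 kcal/mol in electronic energy above the separated molecules at B3LYP-D3(BJ)/def2-SVP in the gas phase. The whole reaction has a -25.2 kcal/mol reaction energy in free energy (harmonic, 1 atm) between the separate, relaxed molecules of the two sides at ωB97M-V/def2-TZVP//B3LYP-D3(BJ)/def2-SVP in the gas phase. The quantity that was asked for is the free energy of activation, and here the calculation gives a barrier of 32.0 kcal/mol in free energy (harmonic, 1 atm) above the separated molecules at ωB97M-V/def2-TZVP//B3LYP-D3(BJ)/def2-SVP in the gas phase. Set against that number, the blind forecast of 28.5 kcal/mol for the barrier in free energy (harmonic, 1 atm) above the separated molecules at ωB97M-V/def2-TZVP//B3LYP-D3(BJ)/def2-SVP in the gas phase was 3.5 kcal/mol too low.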